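In the reaction `N#Cc1ccc(N2C[C:4](=[O+:6][O-:7])C2)cc1>>N#Cc1ccc(N2C[C:4]3(C2)[O:6][O:7]3)cc1`, C4 is a carbon of a four-membered ring. It is flanked by two methylene groups that both lead to the ring nitrogen, and that nitrogen carries a benzene ring with a cyano group in the para position. C4 is doubly bonded to O6, which bears a formal positive charge, and O6 is singly bonded to O7, which bears a formal negative charge. On the right of the arrow, C4 and the two oxygens make up a three-membered ring, C4 is shared between that ring and the four-membered ring, and the formal charges are gone. The new bond is C4-O7, and C4-O6 drops to a single bond.

The step drawn here, read from left to right, is a closure of a carbonyl oxide to a dioxirane.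

The saddle point and the minima on both sides were optimised at B3LYP-D3(BJ)/def2-SVP, and each further level is a single point on those geometries. How high is the barrier to forming C4-O7? Which way does each of the other levels shift it, and by how much?

Here the level is B3LYP-D3(BJ)/def2-SVP in the gas phase, energies are told in electronic energy and a barrier is measured from the reactant at its lowest located minimum, save where something else is named. The first level to set beside the geometry's own keeps the functional and changes the basis set. Set against B3LYP-D3(BJ)/def2-SVP, B3LYP-D3(BJ)/6-31G(d)//B3LYP-D3(BJ)/def2-SVP lowers the barrier, counted from the reactant at its lowest located minimum, by 1.3 kcal/mol; both barriers are in electronic energy in the gas phase. Next comes a second functional with that same basis set. Set against B3LYP-D3(BJ)/def2-SVP, M06-2X/6-31G(d)//B3LYP-D3(BJ)/def2-SVP moves the barrier, counted from the reactant at its lowest located minimum, by 0.3 kcal/mol: the two values count as about the same; both barriers are in electronic energy in the gas phase. The second functional then takes up another basis set. Set against B3LYP-D3(BJ)/def2-SVP, M06-2X/def2-TZVP//B3LYP-D3(BJ)/def2-SVP moves the barrier, counted from the reactant at its lowest located minimum, by 0.2 kcal/mol: the two values count as about the same; both barriers are in electronic energy in the gas phase. A third functional enters with the basis set of the geometry's own level. Set against B3LYP-D3(BJ)/def2-SVP, ωB97X-D/def2-SVP//B3LYP-D3(BJ)/def2-SVP moves the barrier, counted from the reactant at its lowest located minimum, by 0.5 kcal/mol: the two values count as about the same; both barriers are in electronic energy in the gas phase. The last level pairs this third functional with the basis set that the second functional took up. Set against B3LYP-D3(BJ)/def2-SVP, ωB97X-D/def2-TZVP//B3LYP-D3(BJ)/def2-SVP moves the barrier, counted from the reactant at its lowest located minimum, by 0.6 kcal/mol: the two values count as about the same; both barriers are in electronic energy in the gas phase.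

Now the barriers themselves, beginning with the geometry's own level and then in the same sequence. The barrier in electronic energy above the reactant at its lowest located minimum in the gas phase, always with the saddle point and the minima on both sides as optimised at B3LYP-D3(BJ)/def2-SVP, comes to 19.0 kcal/mol at B3LYP-D3(BJ)/def2-SVP, 17.7 kcal/mol at B3LYP-D3(BJ)/6-31G(d), 18.7 kcal/mol at M06-2X/6-31G(d), 18.8 kcal/mol at M06-2X/def2-TZVP, 19.5 kcal/mol at ωB97X-D/def2-SVP and 18.4 kcal/mol at ωB97X-D/def2-TZVP.

What separates the two ends of the step, the open reactant and the product with its three-membered ring? The calculation assigns the step a reaction energy of -25.5 kcal/mol in electronic energy between the reactant and the product, each at its lowest located minimum at B3LYP-D3(BJ)/def2-SVP in the gas phase. Beside it stands a reaction energy of -26.0 kcal/mol in electronic energy between the reactant and the product, each at its lowest located minimum at B3LYP-D3(BJ)/6-31G(d)//B3LYP-D3(BJ)/def2-SVP in the gas phase. Next comes a reaction energy of -32.9 kcal/mol in electronic energy between the reactant and the product, each at its lowest located minimum at M06-2X/6-31G(d)//B3LYP-D3(BJ)/def2-SVP in the gas phase. Then comes a reaction energy of -30.4 kcal/mol in electronic energy between the reactant and the product, each at its lowest located minimum at M06-2X/def2-TZVP//B3LYP-D3(BJ)/def2-SVP in the gas phase. The third functional enters with a reaction energy of -29.6 kcal/mol in electronic energy between the reactant and the product, each at its lowest located minimum at ωB97X-D/def2-SVP//B3LYP-D3(BJ)/def2-SVP in the gas phase. Last stands a reaction energy of -27.8 kcal/mol in electronic energy between the reactant and the product, each at its lowest located minimum at ωB97X-D/def2-TZVP//B3LYP-D3(BJ)/def2-SVP in the gas phase.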